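`[CH2:6]=[S:10].C1CC1[C:7](=[O:9])[O:4][OH:5]`

Notes on this one, for later. Start with the drawing. S10 sits on a bare methylene end, C6, which carries only hydrogens. The peracid has a cyclopropyl ring on the acyl carbon C7. C7 also holds the carbonyl oxygen O9 and the oxygen O4, O4 is joined to O5, and O5 bears H5. As drawn: `[CH2:6]=[S:10].C1CC1[C:7](=[O:9])[O:4][OH:5]>>[CH2:6]=[S:10]=[O:5].C1CC1[C:7]([OH:9])=[O:4]`.

The step drawn here, read from left to right, is an oxidation of a thiocarbonyl compound at sulfur to a sulfine (a thiocarbonyl oxide) by a peracid.

Bookkeeping from the two sides: S10-O5 and H5-O9 form, while O5-H5 and O5-O4 break. C7-O9 drops to a single bond and O4-C7 rises to a double bond.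

The forecaster expected one cyclic transition state, with O5 delivered to S10 as H5 swings over to O9. The forecaster judged the thiocarbonyl sulfur to be polarizable and electron-rich. It expected nothing on the methylene end to dull that sulfur. The forecaster thought the cyclopropyl group on C7 would change little. It reasoned that the barrier would lie below that of alkene epoxidation and in the range of sulfide oxidation. The forecaster argued that trading a weak oxygen-oxygen bond for a strong sulfur-oxygen bond should make the step strongly exothermic. It expected the sulfine bond to stabilize somewhat less than a sulfoxide bond, with a reaction energy a little less negative than for sulfide oxidation.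

Now for actual energies. The setting, unless another is named: electronic energy, ωB97M-V/def2-TZVP//B3LYP-D3(BJ)/def2-SVP, the gas phase, with a barrier measured from the separated molecules. For the saddle point, the calculation has a barrier of 19.8 kcal/mol above the separated molecules, in electronic energy at ωB97M-V/def2-TZVP//B3LYP-D3(BJ)/def2-SVP in the gas phase. Concerning the height, the blind forecast of 11.0 kcal/mol for the barrier in electronic energy above the separated molecules at ωB97M-V/def2-TZVP//B3LYP-D3(BJ)/def2-SVP in the gas phase was 8.8 kcal/mol too low.

The count can start elsewhere too, and the calculation then has a barrier of 23.7 kcal/mol above the complex of the two partners, in electronic energy at ωB97M-V/def2-TZVP//B3LYP-D3(BJ)/def2-SVP in the gas phase. Counted from the complex of the two partners the barrier in electronic energy at B3LYP-D3(BJ)/def2-SVP in the gas phase is 6.5 kcal/mol higher than counted from the separated molecules. Keep basis-set superposition in mind: with a double-zeta basis, partners that sit close use each other's basis functions, so the complex and the saddle point both come out a few kcal/mol too low relative to the separated molecules.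

Next question: how far does the barrier move with the method? Level after level on the same structures (the saddle point and the minima on both sides, from B3LYP-D3(BJ)/def2-SVP), the barrier in electronic energy above the separated molecules in the gas phase reads 9.5 kcal/mol at B3LYP-D3(BJ)/def2-SVP, 12.1 kcal/mol at PBE0-D3(BJ)/def2-TZVP, 18.1 kcal/mol at ωB97X-D/6-311+G(d,p), 19.4 kcal/mol at ωB97X-D/def2-TZVP and 19.8 kcal/mol at ωB97M-V/def2-TZVP. Now the shifts, one at a time. In electronic energy in the gas phase, the change from B3LYP-D3(BJ)/def2-SVP to PBE0-D3(BJ)/def2-TZVP//B3LYP-D3(BJ)/def2-SVP raises the barrier, counted from the separated molecules, by 2.6 kcal/mol. Likewise, in electronic energy in the gas phase, the change from B3LYP-D3(BJ)/def2-SVP to ωB97X-D/6-311+G(d,p)//B3LYP-D3(BJ)/def2-SVP raises the barrier, counted from the separated molecules, by 8.6 kcal/mol. And with the triple-zeta basis on the same functional, in electronic energy in the gas phase, the change from B3LYP-D3(BJ)/def2-SVP to ωB97X-D/def2-TZVP//B3LYP-D3(BJ)/def2-SVP raises the barrier, counted from the separated molecules, by 9.9 kcal/mol.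

Last, where the step leads. The step has a -53.5 kcal/mol reaction energy between the separate, relaxed molecules of the two sides, in electronic energy at ωB97M-V/def2-TZVP//B3LYP-D3(BJ)/def2-SVP in the gas phase. The blind forecast of -56.0 kcal/mol for the reaction energy in electronic energy between the separate, relaxed molecules of the two sides at ωB97M-V/def2-TZVP//B3LYP-D3(BJ)/def2-SVP in the gas phase was 2.5 kcal/mol too low. The path has a -58.3 kcal/mol reaction energy between the minima at the two ends of the path, in electronic energy at ωB97M-V/def2-TZVP//B3LYP-D3(BJ)/def2-SVP in the gas phase. The geometry's own method gives a -47.7 kcal/mol reaction energy between the minima at the two ends of the path, in electronic energy at B3LYP-D3(BJ)/def2-SVP in the gas phase.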